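`CC(C)/[CH:2]=[S+:6]/[O-:3].CCO[C:7](C)=[CH2:9]`

Begin with the ring of five reacting atoms at the saddle point, C2, S6, O3, C9 and C7, and read them off the reaction as drawn: `CC(C)/[CH:2]=[S+:6]/[O-:3].CCO[C:7](C)=[CH2:9]>>CCO[C@@:7]1(C)[C@H:2](C(C)C)[S:6][O:3][CH2:9]1`.

As drawn, from left to right, this step is a 1,3-dipolar cycloaddition of a sulfine (a thiocarbonyl oxide) to an alkene.

What do you see in that ring? Two bonds form, C2-C7 and O3-C9. C2-S6 drops to a single bond; C7-C9 drops to a single bond too. C2 carries the isopropyl group, C7 carries the ethoxy and methyl groups, and C9 is the methylene end. The transition state is endo. Where was it found? The saddle point and the minima on both sides were optimised at B3LYP-D3(BJ)/def2-SVP, and every other level here is a single point on those geometries.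

Two questions are open now. How high is the barrier at each level? And how far apart do those numbers lie?

What follows is electronic energy at B3LYP-D3(BJ)/def2-SVP in the gas phase wherever nothing else is named, with each barrier counted from the separated molecules.

Take the geometry's own level to start, where the calculation finds a barrier in electronic energy above the separated molecules at B3LYP-D3(BJ)/def2-SVP in the gas phase that comes to 16.8 kcal/mol. What comes with the second basis set? You get a barrier in electronic energy above the separated molecules at B3LYP-D3(BJ)/def2-TZVP//B3LYP-D3(BJ)/def2-SVP in the gas phase that comes to 26.9 kcal/mol. And with a second functional and its own basis set? Here the computed value is a barrier in electronic energy above the separated molecules at M06-2X/6-311+G(d,p)//B3LYP-D3(BJ)/def2-SVP in the gas phase that comes to 22.1 kcal/mol.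

Now turn to the product side of the step. You start from a reaction energy in electronic energy between the separate, relaxed molecules of the two sides at B3LYP-D3(BJ)/def2-SVP in the gas phase that comes to -35.2 kcal/mol. Next stands a reaction energy in electronic energy between the separate, relaxed molecules of the two sides at B3LYP-D3(BJ)/def2-TZVP//B3LYP-D3(BJ)/def2-SVP in the gas phase that comes to -15.8 kcal/mol. The third entry is a reaction energy in electronic energy between the separate, relaxed molecules of the two sides at M06-2X/6-311+G(d,p)//B3LYP-D3(BJ)/def2-SVP in the gas phase that comes to -37.9 kcal/mol.

Back to the saddle point, then: how far does each barrier lie from the geometry's own level? Keep the same order of levels. Going from B3LYP-D3(BJ)/def2-SVP to B3LYP-D3(BJ)/def2-TZVP//B3LYP-D3(BJ)/def2-SVP, in electronic energy in the gas phase, raises the barrier, counted from the separated molecules, by 10.1 kcal/mol. For the remaining level, going from B3LYP-D3(BJ)/def2-SVP to M06-2X/6-311+G(d,p)//B3LYP-D3(BJ)/def2-SVP, in electronic energy in the gas phase, raises the barrier, counted from the separated molecules, by 5.3 kcal/mol. Endo and exo go by the alkene's methyl group here, and not by its ether group. Outside that comparison, ωB97M-V/def2-TZVP, which benchmarks usually find more accurate, gives this step a barrier of 29.5 kcal/mol and a reaction energy of -25.8 kcal/mol on the same geometries.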